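What barrier does the step `C=[C:7]([CH:1]=O)/[CH:6]=[CH:9]\O>>C=[C:7]=[CH:6][CH:9](O)[CH:1]=O` have, and how far does that number differ from one level of theory to another?

The bond C1-C9 forms and the bond C7-C1 breaks. C7-C6 rises to a double bond, and C9-C6 drops to a single bond. In the reactant the formyl group stands on C7 and the hydroxyl group on C9; in the product C9 bears both groups, and C7 sits between the terminal methylene carbon and C6, with a double bond to each. At the saddle point the reacting atoms C1, C7, C6 and C9 form a ring of four atoms. The saddle point and the minima on both sides were optimised at B3LYP-D3(BJ)/def2-SVP. That is the geometry's own level, and each other level here is a single point on those structures.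

How high does the saddle point stand above the reactant, and what reaction energy separates the two ends of the path? What do the single points give for both quantities?

What follows is electronic energy at B3LYP-D3(BJ)/def2-SVP in the gas phase wherever nothing else is named, with each barrier counted from the minimum at the reactant end of the path. For the passage of C1 from C7 to C9, the calculation gives a barrier in electronic energy above the minimum at the reactant end of the path at B3LYP-D3(BJ)/def2-SVP in the gas phase that comes to 77.5 kcal/mol. The step as drawn carries a reaction energy of 24.3 kcal/mol in electronic energy between the minima at the two ends of the path at B3LYP-D3(BJ)/def2-SVP in the gas phase.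

On those geometries, a single point returns a barrier in electronic energy above the minimum at the reactant end of the path at M06-2X/def2-TZVP//B3LYP-D3(BJ)/def2-SVP in the gas phase that comes to 76.0 kcal/mol. And for the two ends of the path? Here the step carries a reaction energy of 19.4 kcal/mol in electronic energy between the minima at the two ends of the path at M06-2X/def2-TZVP//B3LYP-D3(BJ)/def2-SVP in the gas phase. Set against the geometry's own level, in electronic energy in the gas phase, the change from B3LYP-D3(BJ)/def2-SVP to M06-2X/def2-TZVP//B3LYP-D3(BJ)/def2-SVP lowers the barrier, counted from the minimum at the reactant end of the path, by 1.5 kcal/mol.

The same geometries also yield a barrier in electronic energy above the minimum at the reactant end of the path at ωB97M-V/def2-TZVP//B3LYP-D3(BJ)/def2-SVP in the gas phase that comes to 77.7 kcal/mol. For the two ends of the path, the step shows a reaction energy of 19.5 kcal/mol in electronic energy between the minima at the two ends of the path at ωB97M-V/def2-TZVP//B3LYP-D3(BJ)/def2-SVP in the gas phase. Set against the geometry's own level once more, in electronic energy in the gas phase, the change from B3LYP-D3(BJ)/def2-SVP to ωB97M-V/def2-TZVP//B3LYP-D3(BJ)/def2-SVP moves the barrier, counted from the minimum at the reactant end of the path, by 0.3 kcal/mol, which counts as about the same.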